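Look at the drawn structures with me, beginning with the groups around the reacting atoms. The reactant is `C=[C:2]1[C:6](C)=[CH:7]O[C@@H:4]1O`, a five-membered ring that holds one oxygen. C4 carries a hydroxyl group and is bonded to the ring oxygen and to C2. C2 bears an exocyclic methylene group. C6 carries a methyl group and is drawn with a double bond to C7, and C7 is bonded to the same ring oxygen on the other side.

Which bonds have to change? Compare the reactant with the product, `C=[C:2]=[C:6](C)[C@H:7]1O[C@@H:4]1O`. C4-C2 breaks. C4-C7 forms, so C4, C7 and the oxygen make a three-membered ring. C2-C6 rises to a double bond, which gives C2 two cumulated double bonds. C6-C7 drops to a single bond. The four reacting atoms C2, C6, C7 and C4 make up a ring of four at the saddle point.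

What would you say with the structures alone in front of you? A forecaster tried exactly that. The forecaster reasoned that the two oxygens on C4 should support positive charge there as the bond to C2 loosens. It reasoned that the three carbons C2, C6 and C7 could take up the matching negative charge. The forecaster pictured a tight charge-separated arrangement, which it thought would cost less than a purely radical shift. The forecaster judged the product, a small ring plus cumulated double bonds, to be the poorer side in energy, so it expected a saddle point close to the product. It therefore expected the breaking bond to be stretched beyond a normal single bond, and it expected the forming bond to be fairly short. By change in bond order the forecaster thought that the rupture would be the more advanced of the two. For the barrier it expected a high value, which it thought the oxygen substituents would only partly relieve.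

Now the saddle point itself. How long are the two bonds there? The calculation gives 1.95 Å for C4-C7 and 2.46 Å for C4-C2 at the transition state. On the forming bond: the forecast of 2.05 Å for C4-C7 was 0.10 Å too long, which counts as a hit. On the breaking bond: the forecast of 2.25 Å for C4-C2 was 0.21 Å too short.

How far has each bond come? A word on terms: by bond order is meant the Wiberg bond order in the IAO basis, by charge the IAO charge, at B3LYP-D3(BJ)/def2-SVP on the data set's geometries. On the share of each: C4-C7 has made 52% of its change in bond order at the transition state, and C4-C2 has made 77% of its change in bond order. On the two compared: the blind forecast that C4-C2 would be further along than C4-C7 at the transition state holds: at the transition state, C4-C2 is further along than C4-C7. The calculation also gives C2-C6 with a bond order of 1.64 at the transition state and C6-C7 with a bond order of 1.24. Where does the saddle point stand between the two sides? By the calculation, this is a late transition state. And is C4 positive there? The calculation gives C4 with a charge of 0.25 e at the transition state, beside C2 with a charge of -0.02 e and C7 with a charge of -0.05 e.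

Only now do you need energies, and a convention comes with them: the level is B3LYP-D3/TZVP in the gas phase and the energies are given in electronic energy, unless something else is named; a barrier is counted from the reactant as the data set optimised it on its own. The RGD1 data set gives the energies, at B3LYP-D3/TZVP; ours, on the set's geometries, are the bond orders and charges, at B3LYP-D3(BJ)/def2-SVP; the set assigned the saddle point to this reaction with a trained classifier, and it reports no path followed from it at a DFT level. How high is the barrier? The calculation gives a 95.7 kcal/mol barrier in electronic energy at B3LYP-D3/TZVP in the gas phase (above the reactant as the data set optimised it on its own). On that height: the blind forecast of 40.0 kcal/mol for the barrier in electronic energy at B3LYP-D3/TZVP in the gas phase (above the reactant as the data set optimised it on its own) was 55.7 kcal/mol too low. How do the two sides compare? The calculation gives a reaction energy in electronic energy at B3LYP-D3/TZVP in the gas phase (between the molecules of the two sides, each as the data set optimised it on its own) that comes to 36.9 kcal/mol. For the way back the calculation gives a reverse barrier in electronic energy at B3LYP-D3/TZVP in the gas phase (above the product as the data set optimised it on its own) that comes to 58.9 kcal/mol.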